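`[CH:2]#[N+:8][CH2-:5].N#CC[CH:9]=[CH2:4]`

What does exchanging the cyanomethyl group on C9 for an acetoxy group do to the addition of `C#[N+][CH2-]` across a terminal alkene? The cyanomethyl member is drawn as `[CH:2]#[N+:8][CH2-:5].N#CC[CH:9]=[CH2:4]>>N#CC[C@@H:9]1[CH2:5][N:8]=[CH:2][CH2:4]1`. In the labelled reactant `[CH:2]#[N+:8][CH2-:5]`, C5 is a methylene end with a formal negative charge, N8 has a formal positive charge, and C2 is the carbon at the other end. In the alkene, C4 is a bare methylene end and C9 carries the group that varies. In `[CH2:4]=[CH:9]CC#N` a methylene stands on C9 and carries the cyano group. In `[CH2:4]=[CH:9]OC(C)=O` the ester oxygen stands directly on C9. The varied group therefore sits on an atom that gains a bond. C5-C9 forms, C2-C4 forms, C2-N8 drops from a triple to a double bond, and C4-C9 drops to a single bond. Each product is a five-membered ring with one nitrogen: `N#CC[C@H]1CC=NC1` and `CC(=O)O[C@H]1CC=NC1`.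

The forecaster reasoned that the dipole would donate electrons into the empty orbital of the alkene, and that the barrier would fall as the alkene grew poorer in electrons. It reasoned that the acetoxy oxygen would feed a lone pair into the double bond and, mistakenly, that this would place extra electron density on C9 where C5 must attack; such donation in fact enriches the far carbon, C4. The cyanomethyl group was thought to exert an inductive pull with no conjugation, which would make C9 more electrophilic. The forecaster concluded that the cyanomethyl member would have the lower barrier, and it reasoned that the gap would be limited because neither alkene would be strongly activated or deactivated.

The setting, unless another is named: electronic energy, ωB97M-V/def2-TZVP//B3LYP-D3(BJ)/def2-SVP, the gas phase, with a barrier measured from the separated molecules. The blind forecast that the cyanomethyl member would have the lower barrier holds: the barrier in electronic energy above the separated molecules at ωB97M-V/def2-TZVP//B3LYP-D3(BJ)/def2-SVP in the gas phase for the acetoxy member, 7.4 kcal/mol, is higher than that for the cyanomethyl member, 5.9 kcal/mol. On the size of the gap, the blind forecast of 2.0 kcal/mol for the gap by which the cyanomethyl member would lie below the other, both barriers taken in electronic energy above the separated molecules at ωB97M-V/def2-TZVP//B3LYP-D3(BJ)/def2-SVP in the gas phase, came out 0.5 kcal/mol too large, which counts as a hit. In the calculation, the barrier in electronic energy above the separated molecules at ωB97M-V/def2-TZVP//B3LYP-D3(BJ)/def2-SVP in the gas phase of the acetoxy member lies 1.5 kcal/mol above that of the cyanomethyl member.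

Now the two transition states. For what follows, the bond orders are of Wiberg's kind, in the IAO basis and the charges are IAO charges, at B3LYP-D3(BJ)/def2-SVP. The transition state is early in both members. The bond to look at is C5-C9, which closes on the carbon bearing the varied group, and its partner in the step is C2-C4. At the transition state of the cyanomethyl member, C2-C4 and C5-C9 are about equally far along, and C2-C4 and C5-C9 are about equally far along at the transition state of the acetoxy member. The two members are about the same in the mean share of their change in bond order that the two forming bonds have made, the charge on C2, the charge on C5 and the synchronicity, all at the transition state.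

Next comes the carbon bearing the varied group: the charge on C9 at the transition state of the acetoxy member, 0.00 e, is more positive than that at the transition state of the cyanomethyl member, -0.18 e. The other alkene carbon shows -0.29 e on C4 at the transition state of the cyanomethyl member and -0.31 e on C4 at the transition state of the acetoxy member.

Where the step ends, the reaction energy in electronic energy between the separate, relaxed molecules of the two sides at ωB97M-V/def2-TZVP//B3LYP-D3(BJ)/def2-SVP in the gas phase for the acetoxy member, -78.0 kcal/mol, is lower than that for the cyanomethyl member, -76.9 kcal/mol. For a second look at the barriers, the barrier in electronic energy above the separated molecules at B3LYP-D3(BJ)/def2-SVP in the gas phase for the acetoxy member, 4.8 kcal/mol, is higher than that for the cyanomethyl member, 3.2 kcal/mol.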